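How high is the barrier of the step `Fc1cc(F)cc([C:2]2=[C:5](C(F)(F)F)[CH2:1][C:4](=[O:9])[CH2:3]2)c1>>[O+:9]#[C-:4].Fc1cc(F)cc([C:2](=[CH2:3])[C:5](C(F)(F)F)=[CH2:1])c1`, how long are the two breaking bonds at its transition state, and where on the path does that transition state sit?

The first thing the forecaster reasoned on seeing the structures was that the two strong carbon-carbon bonds to C4 would have to lengthen before the carbonyl and the diene gained any stabilization. The step drawn here, read from left to right, is a cheletropic loss of carbon monoxide from a cyclic ketone to a diene.

The drawn structures settle the bookkeeping. The reactant holds a five-membered carbon ring. C4 carries O9 as a carbonyl group and has a methylene carbon on each side, C1 and C3. C1 is also joined to C5, and C3 is also joined to C2. C2 and C5 share the ring double bond. C2 bears the difluorophenyl group and C5 bears the trifluoromethyl group, and this substituent is what differs between the two sides of the ring. Two bonds break, C3-C4 and C1-C4, and C4 leaves with O9. C4-O9 rises to a triple bond. C3-C2 rises to a double bond, C5-C1 rises to a double bond, and C2-C5 drops to a single bond. The open chain of the product runs C3, C2, C5, C1, with a methylene end on each side and both substituents on the inner carbons.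

The forecaster argued that the difluorophenyl group on C2 would extend the conjugation of the forming diene and would help C2 carry any electron deficiency or radical-like character. The trifluoromethyl group on C5 was expected to withdraw electrons and to give less help. The forecaster concluded that the two breaking bonds would be unequal at the transition state. C3-C4 on the aryl side should stand further along than C1-C4 on the trifluoromethyl side. Both should still lie beyond a normal single bond. The forecaster reasoned that bond breaking would dominate the climb. The aryl conjugation should take a little off the barrier. The forecaster pictured both bonds stretched partway to separation and the diene only partly formed. Such a transition state would sit in the middle of the path.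

What do the two breaking bonds measure in the calculation? The path starts from a ring with C3-C4 measuring 1.53 Å at the reactant end of the path and C1-C4 measuring 1.53 Å. The saddle point, with a single imaginary frequency of 486i cm-1, has C3-C4 measuring 2.12 Å at the transition state. The forecast of 2.32 Å for C3-C4 came out 0.20 Å too long. The other breaking bond shows C1-C4 measuring 2.13 Å. The forecast of 2.15 Å for C1-C4 came out 0.02 Å too long, which counts as a hit. Side by side, C3-C4 at the transition state, 2.12 Å, and C1-C4, 2.13 Å, are about the same. In the motion across the saddle point, C3-C4 makes up 51% of the stretching of the two breaking bonds in the imaginary mode, and C1-C4 makes up 49% of the stretching of the two breaking bonds in the imaginary mode.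

The next question is how the bonding has moved at this same point. By bond order is meant the Wiberg bond order in the IAO basis, by charge the IAO charge, at B3LYP-D3(BJ)/def2-SVP. The breaking bonds stand at a C3-C4 bond order of 0.40 at the transition state and a C1-C4 bond order of 0.40. The bonds of the forming diene show a C3-C2 bond order of 1.41 and a C5-C1 bond order of 1.41, with a C2-C5 bond order of 1.34 between them. The carbonyl group has a C4-O9 bond order of 2.28. The carbonyl carbon appears at the start as C4 with a charge of 0.39 e at the reactant end of the path and at the saddle point as C4 with a charge of 0.22 e at the transition state.

Where on the path does the saddle point lie? Along the path the bonds change in one stage, and along the path C3-C4 and C1-C4 change together. C3-C4 stands at 59% of its change in bond order at the transition state, and C1-C4 stands at 58% of its change in bond order. C3-C4 and C1-C4 are about equally far along at the transition state. The two breaking bonds have made 58% of their change in bond order on average at the transition state. The blind forecast that the transition state would be central holds: this is a central transition state.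

That leaves the energy of the step. What follows is electronic energy at ωB97M-V/def2-TZVP on geometries from B3LYP-D3(BJ)/def2-SVP in the gas phase wherever nothing else is named, with each barrier counted from the minimum at the reactant end of the path. The two ends of the path are separated by a reaction energy in electronic energy between the minima at the two ends of the path at ωB97M-V/def2-TZVP//B3LYP-D3(BJ)/def2-SVP in the gas phase that comes to 24.1 kcal/mol. For the climb to the saddle point, the computed value is a 55.9 kcal/mol barrier in electronic energy above the minimum at the reactant end of the path at ωB97M-V/def2-TZVP//B3LYP-D3(BJ)/def2-SVP in the gas phase. The blind forecast of 47.0 kcal/mol for the barrier in electronic energy above the minimum at the reactant end of the path at ωB97M-V/def2-TZVP//B3LYP-D3(BJ)/def2-SVP in the gas phase came out 8.9 kcal/mol too low.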